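`COC[C:5]1=[CH:2][CH2:6][N:3]=[N:4][C@H:7]1c1ccccc1>>COC/[C:5]([CH:2]=[CH2:6])=[CH:7]\c1ccccc1.[N:3]#[N:4]`

`F[C:5]1=[CH:2][CH2:6][N:3]=[N:4][C@H:7]1c1ccccc1>>F/[C:5]([CH:2]=[CH2:6])=[CH:7]\c1ccccc1.[N:3]#[N:4]`

As drawn, from left to right, either reaction is a retro-Diels-Alder loss of dinitrogen from a 3,6-dihydropyridazine to a diene.

The methoxymethyl member and the fluoro member differ at one position: the group on C5, a methoxymethyl group in the one reactant and a fluoro group in the other. The methoxymethyl group is attached through its methylene carbon, the fluoro group through fluorine itself. Each reactant is a six-membered ring with two adjacent nitrogen atoms joined by a double bond, and it also holds one carbon-carbon double bond. Going round the ring, C5 is double-bonded to C2, C2 is joined to the methylene carbon C6, C6 to N3, N3 doubly to N4, and N4 to C7. C7 bears a phenyl group and one hydrogen, and its bond to C5 closes the ring. In both reactions two bonds break, C6-N3 and C7-N4, and the ring opens. N3 and N4 leave as dinitrogen, and their link, double in the ring, is triple in that product. C2-C5 drops to a single bond. C6-C2 rises to a double bond, and C5-C7 rises to a double bond. The changed group stands on neither end of a breaking bond: its carbon C5 is bonded directly to C7, an end of C7-N4, and both ring bonds of C5 change order. Besides dinitrogen, each reaction gives an open-chain diene, with a terminal methylene at C6, the varied group on C5 and the phenyl group on C7.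

The two barriers have the same kind of zero: the reactant at its lowest located minimum; at 1.0 kcal/mol or less a gap counts as too close to call; the barriers are given in electronic energy, all of them at B3LYP-D3(BJ)/def2-SVP; one set of geometries, from the gas phase, serves both media. For the methoxymethyl member the barrier in the gas phase is 7.7 kcal/mol, for the fluoro member it is 6.7 kcal/mol; at 1.0 kcal/mol apart the two are too close to call. In a conductor-like polarizable continuum model of acetonitrile, the methoxymethyl member has a barrier of 8.3 kcal/mol and the fluoro member one of 7.2 kcal/mol: the two lie 1.1 kcal/mol apart, and the fluoro member has the lower barrier. With the change of medium the methoxymethyl member's barrier moves by +0.6 kcal/mol and the fluoro member's by +0.5 kcal/mol; the gap between the two, counted as the fluoro member's barrier less the methoxymethyl member's, changes from -1.0 kcal/mol to -1.1 kcal/mol, by 0.1 kcal/mol. Across 315 counted pairs of 253 reactions in this class, the median size of a barrier's move is 1.9 kcal/mol, that of a gap's move 0.4 kcal/mol; 0.8 kcal/mol or less is the move of eight gaps in ten; among the 144 pairs with a called gap in the gas phase the order is the same in the conductor-like model of acetonitrile for 124, the other way round for 1 and too close to call for 19; this pair is among those counted. Where a further pair of the class comes in, the estimate of the gap in the conductor-like model of acetonitrile is the gap in the gas phase, to within 0.8 kcal/mol in eight cases of ten; against a gap's 0.4 kcal/mol, a barrier's own median move is 1.9 kcal/mol: twice as much or more; the 0.8 kcal/mol comes from the spread of the gaps' moves and says nothing of the error of the continuum model. This pair's own move of the gap, 0.1 kcal/mol, lies within the 0.8 kcal/mol that covers eight cases of ten; and an order that cannot be called in the gas phase is called in the conductor-like model of acetonitrile: the lower barrier is the fluoro member's.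

How often such an estimate holds was counted on some computed cases of the class; for further cases it may hold less often.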